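To the forecaster the drawing `O=c1o[c:5](-c2ccccc2)[cH:7][cH:1][cH:4]1.CS[C:3]#[CH:6]>>CS[C:3]1=[CH:6][C@@:5]2(c3ccccc3)OC(=O)[C@@H:4]1[CH:1]=[CH:7]2` showed a ring that would act as a four-carbon diene toward a two-carbon partner.

The step drawn here, read from left to right, is a Diels-Alder reaction of a 2-pyrone with an alkyne.

Partner A is `O=c1[cH:4][cH:1][cH:7][c:5](-c2ccccc2)o1`, which bears C1, C4, C5 and C7, and partner B is `[CH:6]#[C:3]SC`, which bears C3 and C6. C4 stands next to the carbonyl carbon of the ring, and C5 bears the ring oxygen and the phenyl group. C3 carries the methylthio group and C6 carries a hydrogen. Two bonds form, C4-C3 and C5-C6.

Which of these two bonds would be the shorter at the saddle point? The forecaster reasoned that the lone pairs of the sulfur on C3 would push density onto C6. It reasoned that C6 would then be the nucleophilic end of the alkyne. The carbonyl of the lactone should draw density from the diene, and C5 should be the spot where an electron-rich partner binds. The forecaster assumed that the centre developing at C5 and its phenyl group would stretch C4-C3 further. C3 should be the deactivated end of the alkyne, and the forecaster concluded that C5-C6 would be the shorter forming bond and C4-C3 the longer one.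

How high would the barrier be? The forecaster argued that the pyrone would give up the stabilization of its ring, and that an alkyne would be a less willing partner than an alkene. Both should push the barrier up. The match between the methylthio alkyne and an electron-poor diene should pull it back down.

And where on the path would the saddle point sit? The forecaster reasoned that the strongly exothermic closure to the bicyclic lactone would give a central saddle point, neither early nor late.

Now the calculation, beginning with the shape of the path: the path has a single stage. The optimised saddle point has a C5-C6 distance of 2.14 Å at the transition state. The forecast of 2.15 Å for C5-C6 is 0.01 Å longer than the calculated value and counts as a hit.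

The other new bond comes in the same structure with a C4-C3 distance of 2.30 Å. The forecast of 2.45 Å for C4-C3 is 0.15 Å longer than the calculated value and counts as a hit. Set side by side, C5-C6 at the transition state, 2.14 Å, is shorter than C4-C3, 2.30 Å. For scale, the path ends with a C4-C3 distance of 1.53 Å at the product end of the path and a C5-C6 distance of 1.53 Å.

What does the climb to this structure cost? Energies are given in electronic energy at ωB97M-V/def2-TZVP//B3LYP-D3(BJ)/def2-SVP in the gas phase, unless something else is named, and a barrier is counted from the separated molecules. The calculation arrives at a 23.5 kcal/mol barrier in electronic energy above the separated molecules at ωB97M-V/def2-TZVP//B3LYP-D3(BJ)/def2-SVP in the gas phase. The blind forecast of 23.0 kcal/mol for the barrier in electronic energy above the separated molecules at ωB97M-V/def2-TZVP//B3LYP-D3(BJ)/def2-SVP in the gas phase lies 0.5 kcal/mol under the calculated value and counts as a hit.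

The balance of the whole step is a reaction energy of -36.6 kcal/mol in electronic energy between the separate, relaxed molecules of the two sides at ωB97M-V/def2-TZVP//B3LYP-D3(BJ)/def2-SVP in the gas phase.

One question remains, the place of the saddle point on the path. The charges are IAO charges and the bond orders are of Wiberg's kind, in the IAO basis, at B3LYP-D3(BJ)/def2-SVP. How far have the forming bonds come? The saddle point carries a bond order of 0.38 for C5-C6 at the transition state and a bond order of 0.30 for C4-C3. In the bonds of the old skeleton the same structure has a bond order of 2.37 for C3-C6, a bond order of 1.38 for C4-C1 and a bond order of 1.49 for C1-C7. As for progress, C5-C6 has made 39% of its change in bond order, and C4-C3 has made 31% of its change in bond order. The two forming bonds have made 35% of their change in bond order on average. The blind forecast that the transition state would be central does not hold: the saddle point is early.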